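Question: what are the molecules on each side of this step, and which bonds differ between the two sides?

In the reaction as drawn, `COC(=O)[C:3](C#N)=[N+:4]=[N-:7].N#C[CH:9]=[CH2:6]>>COC(=O)[C@@:3]1(C#N)[N:4]=[N:7][CH2:6][C@H:9]1C#N`, a methyl ester group and a cyano group sit on C3, which is joined to the nitrogen pair N4 and N7; a cyano group and one hydrogen sit on C9, and C6 beside it carries two hydrogens.

The step drawn here, read from left to right, is a 1,3-dipolar cycloaddition of a diazo compound to an alkene.

The left side holds two molecules. In the diazo compound, C3 has a double bond to N4 and N4 has a double bond to N7, with a formal positive charge on N4 and a formal negative charge on N7. In the alkene, the double bond joins C9 to C6, and C6 is a methylene end. The right side holds one molecule, a neutral ring of five atoms running C3, N4, N7, C6, C9, with a double bond between N4 and N7. Two bonds form: C3-C9 and N7-C6. C3-N4 drops to a single bond, and C9-C6 drops to a single bond. No atom leaves its partner. In the product, C3 and C9 are both drawn as stereocentres with a defined configuration.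

All energies are electronic energies in the gas phase; only the level of the energy changes: the geometries are those of B3LYP-D3(BJ)/def2-SVP; each reaction energy is taken between the separate, relaxed molecules of the two sides.

From M06-2X/def2-TZVP to ωB97M-V/def2-TZVP this step's reaction energy goes from -19.2 kcal/mol to -23.6 kcal/mol: a shift of -4.4 kcal/mol.

For this class (719 counted steps), the median shift is -4.3 kcal/mol and eight of ten fall between -4.9 kcal/mol and -3.6 kcal/mol; this step, one of those counted, lies inside that span.

For a further step in this class, the class's rule gives its reaction energy at ωB97M-V/def2-TZVP as the one at M06-2X/def2-TZVP less 4.3 kcal/mol, usually to within 0.7 kcal/mol, that span's farthest reach from its median; what the margin covers is the shift's spread among the counted steps, not the error of either level.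

For this step the rule yields -19.2 kcal/mol less 4.3 kcal/mol, that is -23.5 kcal/mol; the calculation at ωB97M-V/def2-TZVP has -23.6 kcal/mol, 0.1 kcal/mol away, inside the margin.

How often such an estimate holds was counted on some computed cases of the class; for further cases it may hold less often.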